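How far along its path does the saddle point of this step lie, how does that go with the reaction energy, and does this step go with its class?

The one substituent on the reacting atoms of `Cl[C:4]([CH2:2][CH2:1][CH:3]=[CH2:8])=[CH2:7]>>Cl[C:4](=[CH2:2])[CH2:7][CH2:8][CH:3]=[CH2:1]` is a chlorine atom, and it sits on C4. In the reactant, C4 carries that chlorine, a double bond to the methylene end C7 and a single bond to the methylene carbon C2. From C2 the chain runs to a second methylene carbon, C1, then to C3, which bears one hydrogen, and on by a double bond to the methylene end C8. Every reacting atom apart from C4 thus bears hydrogen alone. Read as plain structures, the two sides are one and the same molecule, `C=CCCC(=C)Cl`: an open chain of six carbons with a double bond at each end and chlorine on an inner alkene carbon. Only the labels tell the two sides apart.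

As drawn, from left to right, this step is a Cope rearrangement.

The labels show what happens in this step. C7 and C8, the two methylene ends of the reactant, are joined: C8-C7 forms as the new bond. In the middle of the chain, C1-C2 breaks. C4-C7 drops to a single bond, and C8-C3 drops to a single bond. C2-C4 rises to a double bond, and C3-C1 rises to a double bond. So one bond forms, one breaks, and the chain is rebuilt with its atoms in a new order.

In the product, the chlorine still stands on C4, now doubly bound to C2, so C2 has become a methylene end, and C1 is the other one. C7 and C8 are now the inner methylene carbons of the chain, C7 attached to C4 and C8 attached to C3. At the saddle point, the reacting atoms C8, C7, C4, C2, C1 and C3 form a ring of six atoms, a chair. Two three-carbon units face each other in that ring: C7, C4 and C2 on one side, C8, C3 and C1 on the other. C4 is the centre of the first unit and holds the chlorine. C3 is the centre of the second and holds a hydrogen in the same position.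

Counted from the minimum at the reactant end of the path, the energies are electronic, at B3LYP-D3(BJ)/def2-SVP in the gas phase; how far a bond has come is measured by the share made of its change in Wiberg bond order from end to end of the path. 31.2 kcal/mol is the barrier, 0.0 kcal/mol the reaction energy. The saddle point has C8-C7 at 1.89 Å (bond order 0.59) and C1-C2 at 1.89 Å (bond order 0.59). On the mean the two forming and breaking bonds have come 50% of their way at the saddle point; the 509 steps of its class computed alike show a median of 49%, eight of ten between 47% and 53%: this step lies inside that span. These steps split at their median reaction energy, -2.0 kcal/mol: the half with the lower reaction energies has its saddle points at a median of 48%, the other half at 50%: in this class the bonds have come less far at the saddle points of the steps with the lower reaction energies; this step is of the half with the higher reaction energies. Taken class by class, 87 classes computed alike: the classes' saddle points lie at a median of 27% in the third with the most downhill median reaction energies (-107.9 kcal/mol to -31.5 kcal/mol), 39% in the middle third, 51% in the third at the uphill end (-9.5 kcal/mol to +39.7 kcal/mol); this step's class, at -2.0 kcal/mol, belongs to the last third; for related steps textbooks know this direction, the more downhill the earlier the saddle point, as the Hammond postulate.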